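On seeing `[H]/N=[C:3](/[NH:6]N)[C:8](C)(C)[C:4]#N` next to its two products, `C[C:8](C)=[C:3]=N` and `N#[C:4][NH:6]N`, the forecaster pictured a single fragmentation in which the cyano group moves over from the quaternary carbon to the hydrazine nitrogen. The drawn structures say what has to happen. N6-C4 forms, C8-C4 breaks and N6-C3 breaks. The four reacting atoms C3, C8, C4 and N6 make up a ring of four atoms at the saddle point.

The forecaster reasoned that a transfer through four centres should be costly by its nature. It thought that the cyano group would migrate easily, since its carbon is linear and open to approach. It argued that the triple bond could take up negative charge during the transfer. The forecaster judged that the two methyl groups on C8 and the nucleophilic nitrogen N6 would help as well. The forecaster concluded that these aids should keep the barrier at the low end of what such transfers cost. The forecaster assumed that the products would lie close in energy to the reactant, so it expected a central transition state with both breaking bonds stretched but still holding. Of the two, it expected C8-C4 to be the more stretched, since it thought that the cyano carbon would shift toward nitrogen while C3 kept its grip on N6.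

Now to the calculation, geometry first. The cyano group starts out with C8-C4 measuring 1.47 Å at the reactant end of the path, and the optimised saddle point has C8-C4 measuring 2.27 Å at the transition state. On this distance, the forecast of 2.05 Å for C8-C4 was 0.22 Å too short. The other breaking bond starts from N6-C3 measuring 1.37 Å at the reactant end of the path, and at the top of the path the structure shows N6-C3 measuring 1.59 Å at the transition state. The forecast of 1.90 Å for N6-C3 was 0.31 Å too long. The new bond to nitrogen appears as N6-C4 measuring 1.45 Å. The motion at the saddle point has a single imaginary frequency of 213i cm-1, and C8-C4 makes up 89% of the stretching of the three forming and breaking bonds in the imaginary mode.

How far has each bond come at that point? For what follows, bond orders are Wiberg bond orders in the IAO basis and charges are IAO charges, at B3LYP-D3(BJ)/def2-SVP. In these terms, C8-C4 stands at 77% of its change in bond order at the transition state, and N6-C4 stands at 75% of its change in bond order. For the amidine bond, N6-C3 stands at 36% of its change in bond order. Over the set, the three forming and breaking bonds have made 63% of their change in bond order on average. As to where the saddle point lies along the way: the blind forecast that the transition state would be central does not hold: this is a late transition state.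

That leaves the energies. A word on convention: energies are given in electronic energy at ωB97M-V/def2-TZVP//B3LYP-D3(BJ)/def2-SVP in the gas phase, unless something else is named, and a barrier is counted from the minimum at the reactant end of the path. The products come out with a reaction energy of 39.4 kcal/mol in electronic energy between the minima at the two ends of the path at ωB97M-V/def2-TZVP//B3LYP-D3(BJ)/def2-SVP in the gas phase. At this level, the products lie higher in energy, relative to the reactant, than the forecaster assumed. For the climb itself the calculation finds a barrier in electronic energy above the minimum at the reactant end of the path at ωB97M-V/def2-TZVP//B3LYP-D3(BJ)/def2-SVP in the gas phase that comes to 90.6 kcal/mol. Set against that number, the blind forecast of 43.0 kcal/mol for the barrier in electronic energy above the minimum at the reactant end of the path at ωB97M-V/def2-TZVP//B3LYP-D3(BJ)/def2-SVP in the gas phase was 47.6 kcal/mol too low.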